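Take the reaction as you see it drawn: `C1C[N+:5]([O-:2])=[CH:4]C1.FC(F)(F)[N:6]=[CH2:7]>>FC(F)(F)[N:6]1[O:2][N:5]2CCC[C@H:4]2[CH2:7]1`. What sits on the reacting atoms? On N6 of the imine stands the trifluoromethyl group, and the other end of that double bond, C7, is a methylene end. In the nitrone, O2 carries the formal negative charge and is bonded to N5, which carries the formal positive charge. N5 lies in a five-membered ring with C4, a carbon with one hydrogen and a ring methylene as its neighbour. The step drawn here, read from left to right, is a 1,3-dipolar cycloaddition of a nitrone to an imine. This way round is one of two ways in which these two partners could add; calculation alone does not settle which way such partners take in an experiment. Which bonds change? You join C4 to C7 in the new bond C4-C7, and O2 to N6 in the new bond O2-N6. C4-N5 drops to a single bond, and C7-N6 drops to a single bond. What do you get? A second five-membered ring, running N6, O2, N5, C4, C7, which shares the C4-N5 bond with the ring of the nitrone. The formal charges on N5 and O2 are gone in the product, and C4 is a stereocentre there. No structure was relaxed in a solvent model: each such model acts on the gas-phase geometries as they are; barriers are told in electronic energy, at B3LYP-D3(BJ)/def2-SVP; barriers are heights above the separated molecules. The barrier of this step is 7.5 kcal/mol in a conductor-like polarizable continuum model of acetonitrile, 5.5 kcal/mol in the SMD (solvation model based on density) continuum model of acetonitrile, and the shift is -2.0 kcal/mol. Looking at all 65 counted steps of this class, eight of ten shifts lie from -1.7 kcal/mol to -0.6 kcal/mol, around a median of -1.1 kcal/mol; this step does not belong to those counted and lies below that span; like most steps that carry a note of their own, this step was left out of the count. For a further step that belongs to this class, the barrier in the SMD model of acetonitrile is estimated as the one in the conductor-like model of acetonitrile less 1.1 kcal/mol, the margin being 0.6 kcal/mol (so far does the span reach from its median); no error of a continuum model is in that margin, only the spread of the shift; with 0.6 kcal/mol of margin on 1.1 kcal/mol, eight cases of ten share the sign of the shift, while its size runs from -1.7 kcal/mol to -0.6 kcal/mol. With this step's own numbers the rule reads 7.5 kcal/mol less 1.1 kcal/mol, or 6.4 kcal/mol, beside 5.5 kcal/mol computed in the SMD model of acetonitrile, a distance of 0.9 kcal/mol, outside the margin; the barrier in the conductor-like model of acetonitrile, left as it is, lies 2.0 kcal/mol from the value computed in the SMD model of acetonitrile.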